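Start at the reactant end of the path, with the open chain on the left of the reaction as drawn: `C[Si](C)(C)C[C:5]#[N+:2][N-:6][C:3](C)=[O:7]>>C[Si](C)(C)C[c:5]1[o:7][c:3](C)[n:6][n:2]1`. The step drawn here, read from left to right, is a ring closure of an N-acyl nitrile imine to a 1,3,4-oxadiazole.

Read the left side atom by atom. C3 carries a methyl group and a double bond to O7, and it is joined to N6. N6 bears the formal negative charge and is joined to N2. N2 bears the formal positive charge and is joined by a triple bond to C5. C5 carries a methylene group, and that methylene group carries the trimethylsilyl group. The chain runs O7, C3, N6, N2, C5, with O7 and C5 at its two ends.

On the right the two ends are joined. The drawing has one new bond, C5-O7, and no bond breaks. The product is a five-membered ring holding one oxygen and two nitrogens, with the methyl group and the trimethylsilylmethyl group on its two carbons.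

Bond orders are Wiberg bond orders in the IAO basis. Written with alternating bonds, the ring shows the rest of the change. N6-C3 rises to a double bond. C3-O7 drops to a single bond. C5-N2, triple on the left, is a ring bond on the right.

Barriers are counted from the minimum at the reactant end of the path; unless something else is named they are given in electronic energy, in the gas phase, at B3LYP-D3(BJ)/def2-SVP. The path has a single stage. Where on the path does the transition state lie? The transition state comes at 31% of the stretch of the path in which the bonds change.

How long is C5-O7 at that point? 31% into the stretch of the path in which the bonds change, the electronic energy at B3LYP-D3(BJ)/def2-SVP in the gas phase stands at 6.0 kcal/mol above the minimum at the reactant end of the path; C5-O7 is 2.27 Å long (bond order 0.22).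

How far has the bond change come there? Judged by how far the bond change has come at the transition state, 17% (under 40% early, over 60% late), the transition state is early; the per cent of the stretch says where it lies on the way, which is another measure.

How high is the barrier? The calculation gives a 6.0 kcal/mol barrier in electronic energy above the minimum at the reactant end of the path at B3LYP-D3(BJ)/def2-SVP in the gas phase, and beside it stands a 4.1 kcal/mol barrier in electronic energy above the minimum at the reactant end of the path at ωB97M-V/def2-TZVP//B3LYP-D3(BJ)/def2-SVP in the gas phase.

At which point of the stretch has C5-O7 gone through half of its change? C5-O7 reaches half of its change at 64% of the stretch of the path in which the bonds change.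

And C5-O7 towards the close of the stretch? 98% into the stretch of the path in which the bonds change, the electronic energy at B3LYP-D3(BJ)/def2-SVP in the gas phase stands at 20.1 kcal/mol below the minimum at the reactant end of the path; C5-O7 is 1.44 Å long (bond order 1.00).

At 98% of that stretch the path is not yet at its end: the energy there lies 7.1 kcal/mol above the minimum at the product end of the path. The calculation finds a -27.2 kcal/mol reaction energy in electronic energy between the minima at the two ends of the path at B3LYP-D3(BJ)/def2-SVP in the gas phase. With the geometries unchanged, a better level, ωB97M-V/def2-TZVP, gives this step a reaction energy of -36.1 kcal/mol.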